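`O=C[C:4](C=O)=[S+:3][O-:9].CC(=O)[C:8]#[CH:2]`

The ring of reacting atoms at the saddle point has five members, C4, S3, O9, C2 and C8, and the reaction is drawn as `O=C[C:4](C=O)=[S+:3][O-:9].CC(=O)[C:8]#[CH:2]>>CC(=O)[C:8]1=[CH:2][O:9][S:3][C:4]1(C=O)C=O`. As drawn, from left to right, this step is a 1,3-dipolar cycloaddition of a sulfine (a thiocarbonyl oxide) to an alkyne.

What can be read off the drawing? On the left, C4 is double-bonded to S3 and carries two formyl groups, S3 bears a positive formal charge, and O9, singly bonded to S3, bears a negative one. In the other molecule, C8 carries an acetyl group and C2 a hydrogen. Two bonds form, C4-C8 and O9-C2. C4-S3 drops to a single bond, and C8-C2, drawn triple on the left, is drawn double on the right. The product is a ring of five atoms, and C4 carries both formyl groups in it.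

Where do the structures come from? The saddle point and the minima on both sides were optimised at B3LYP-D3(BJ)/def2-SVP in gas phase, and each other level here is a single point on those structures. Two questions are open for every level: how high is the barrier, and what is the reaction energy?

What does the geometry's own level say? Here the level is B3LYP-D3(BJ)/def2-SVP in the gas phase, energies are told in electronic energy and a barrier is measured from the separated molecules, save where something else is named. For this step the calculation finds a barrier of 6.8 kcal/mol at B3LYP-D3(BJ)/def2-SVP in the gas phase, in electronic energy, above the separated molecules. Alongside it comes a reaction energy of -67.7 kcal/mol at B3LYP-D3(BJ)/def2-SVP in the gas phase, in electronic energy, between the separate, relaxed molecules of the two sides.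

What happens when the dispersion term is taken away and the basis set stays? The step now has a barrier of 16.2 kcal/mol at B3LYP/def2-SVP//B3LYP-D3(BJ)/def2-SVP in the gas phase, in electronic energy, above the separated molecules. Next to it stands a reaction energy of -59.2 kcal/mol at B3LYP/def2-SVP//B3LYP-D3(BJ)/def2-SVP in the gas phase, in electronic energy, between the separate, relaxed molecules of the two sides. At B3LYP-D3(BJ)/def2-SVP, in electronic energy, the D3(BJ) dispersion term lowers the barrier, counted from the separated molecules, by 9.4 kcal/mol.

Now the basis set changes. What does B3LYP/6-31G(d) give for the same structures? Here the step has a barrier of 16.0 kcal/mol at B3LYP/6-31G(d)//B3LYP-D3(BJ)/def2-SVP in the gas phase, in electronic energy, above the separated molecules. With it goes a reaction energy of -56.8 kcal/mol at B3LYP/6-31G(d)//B3LYP-D3(BJ)/def2-SVP in the gas phase, in electronic energy, between the separate, relaxed molecules of the two sides. Set against B3LYP-D3(BJ)/def2-SVP, B3LYP/6-31G(d)//B3LYP-D3(BJ)/def2-SVP raises the barrier, counted from the separated molecules, by 9.2 kcal/mol; both barriers are in electronic energy in the gas phase.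

The same basis set with the dispersion term in place is B3LYP-D3(BJ)/6-31G(d). What are its two values? This single point yields a barrier of 6.7 kcal/mol at B3LYP-D3(BJ)/6-31G(d)//B3LYP-D3(BJ)/def2-SVP in the gas phase, in electronic energy, above the separated molecules. Beside that barrier stands a reaction energy of -65.3 kcal/mol at B3LYP-D3(BJ)/6-31G(d)//B3LYP-D3(BJ)/def2-SVP in the gas phase, in electronic energy, between the separate, relaxed molecules of the two sides. Set against B3LYP-D3(BJ)/def2-SVP, B3LYP-D3(BJ)/6-31G(d)//B3LYP-D3(BJ)/def2-SVP moves the barrier, counted from the separated molecules, by 0.1 kcal/mol: the two values count as about the same; both barriers are in electronic energy in the gas phase.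

One level is left, B3LYP-D3(BJ)/def2-TZVP, with a third basis set. What does it say of this saddle point? The step comes out with a barrier of 15.1 kcal/mol at B3LYP-D3(BJ)/def2-TZVP//B3LYP-D3(BJ)/def2-SVP in the gas phase, in electronic energy, above the separated molecules. Alongside it comes a reaction energy of -50.7 kcal/mol at B3LYP-D3(BJ)/def2-TZVP//B3LYP-D3(BJ)/def2-SVP in the gas phase, in electronic energy, between the separate, relaxed molecules of the two sides. Set against B3LYP-D3(BJ)/def2-SVP, B3LYP-D3(BJ)/def2-TZVP//B3LYP-D3(BJ)/def2-SVP raises the barrier, counted from the separated molecules, by 8.3 kcal/mol; both barriers are in electronic energy in the gas phase.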